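You asked: what does each of these two computed steps do to the molecule, and how high does each saddle point stand?

Let us begin with what is drawn, before anything changes. One reactant is `CC(=O)/C=C(\N)O`, written with labels as `C[C:7](=[O:1])/[CH:6]=[C:2](\N)O`. Read it from the left. A methyl group sits on C7, and C7 is a carbonyl carbon, doubly bonded to O1. C7 is singly bonded to C6, which bears one hydrogen, and C6 is doubly bonded to C2. C2 carries an amino group and a hydroxyl group. There is no ring anywhere in this molecule. The other reactant is methane, `C`, written with labels as `[CH4:4]`: C4 is its carbon and H4 is one of its four hydrogens.

An atom keeps its label through the whole chain. Among like atoms of a molecule, which one carries a label on is our convention, no finding. From the first structure to the last, by the labels: C7-C4, O1-H4 and C2-O1 are there at the end and were not at the start; C4-H4 and C7-O1 were there at the start and are not at the end.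

That leaves the questions you put to me. Which of these changes belongs to which step? How far has each bond come at its saddle point? How high is each barrier? We take them one step at a time.

Take the first step. In step 1 C7-C4 and O1-H4 form and C4-H4 breaks. Set the two drawings side by side: in the product the methane carbon is bonded to the former carbonyl carbon, and one methane hydrogen is bonded to the former carbonyl oxygen. The product is `CC(C)(O)/C=C(\N)O`, with labels `C[C:7]([OH:1])(/[CH:6]=[C:2](\N)O)[CH3:4]`. C7 now has four single bonds: to its methyl group, to the new methyl group C4, to C6 and to O1. C7-O1 drops to a single bond, and O1 bears the former H4 as a hydroxyl group. The double bond between C6 and C2, with the amino and hydroxyl groups on C2, is drawn unchanged.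

At the saddle point the reacting atoms C7, O1, H4 and C4 form a ring of four atoms. What are the distances in that ring? The optimised structure has 2.41 Å for C7-C4 and 1.12 Å for O1-H4 and 1.62 Å for C4-H4 at the saddle point of step 1. How far has each bond changed there? On the measure used: bond orders are Wiberg bond orders in the IAO basis and charges are IAO charges, at B3LYP-D3(BJ)/def2-SVP on the data set's geometries. In these terms the calculation finds C7-C4 with a bond order of 0.25 at the saddle point of step 1, O1-H4 with a bond order of 0.50 and C4-H4 with a bond order of 0.27. The carbonyl bond appears as C7-O1 with a bond order of 1.05.

Now the energies, and with them a convention that has to be said once.

All energies here are electronic energies, without zero-point or thermal corrections, at B3LYP-D3/TZVP in the gas phase; a barrier counts from the side before its step, each molecule optimised on its own. From the RGD1 data set come the energies, at B3LYP-D3/TZVP; from us the bond orders and charges, at B3LYP-D3(BJ)/def2-SVP on its geometries; the set tied each saddle point to its reaction by a trained classifier and reports no path followed from any of them at a DFT level.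

The climb comes out as a barrier of 80.6 kcal/mol for step 1. Between its two sides the computation gives a reaction energy of 10.8 kcal/mol for step 1. For the way back there is a reverse barrier of 69.7 kcal/mol for step 1.

Now the second step, which has one molecule on each side. In step 2 C2-O1 forms and C7-O1 breaks. By its label, O1 is the hydroxyl oxygen that stands on C7 in the reactant of this step. The product is `CC(C)=CC(N)(O)O`, with labels `C[C:7](=[CH:6][C:2](N)(O)[OH:1])[CH3:4]`. Here O1, as a hydroxyl group, is bonded to C2, and C7 has no oxygen. C2 has four single bonds: to the amino group, to two hydroxyl groups and to C6. C2-C6 drops to a single bond. C7-C6 rises to a double bond. C7 carries two methyl groups, and C6 keeps its hydrogen. Set side by side, the two drawings differ by a hydroxyl group exchanged between the two outer carbons of a three-carbon unit, and by a double bond drawn on the opposite side of C6.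

At the saddle point C2, C6, C7 and O1 form a ring of four atoms. How close is O1 to each of the two carbons there? The optimised geometry shows 2.48 Å for C2-O1 and 2.40 Å for C7-O1 at the saddle point of step 2. For the two bonds to oxygen the analysis has C2-O1 with a bond order of 0.20 and C7-O1 with a bond order of 0.25. Along the carbon backbone it has C2-C6 with a bond order of 1.28 and C7-C6 with a bond order of 1.52. What does this step cost? It has a barrier of 54.2 kcal/mol for step 2. With that comes a reaction energy of -2.1 kcal/mol for step 2. The way back shows a reverse barrier of 56.3 kcal/mol for step 2.

With the last structure reached, the two steps can be laid end to end.

We have joined these steps, which the data set holds as separate entries: one entry's product is the next entry's reactant, and its energies in the two entries agree within 0.05 kcal/mol. The numbers do not say that a molecule would take this road.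

The side between the two steps appears as the product of step 1 lying 10.8 kcal/mol above the starting molecules. Where the chain stops: this chain ends 8.7 kcal/mol above the starting molecules. For the second saddle point, the saddle point of step 2 lies 65.0 kcal/mol above the starting molecules: the product of step 1 lies 10.8 kcal/mol above the starting molecules, and step 2's barrier of 54.2 kcal/mol comes on top of that. Over the whole road, the highest point of this chain is the saddle point of step 1, 80.6 kcal/mol above the starting molecules. And on the barriers: the largest barrier, 80.6 kcal/mol, is step 1's, and no rise to a later saddle point is larger: judged by electronic energy, step 1 is the slowest step of this chain.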